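`[CH:1]#[N+:2][S-:6].C[C:3](C)=[CH:5]CC#N>>C[C:3]1(C)[CH:1]=[N:2][S:6][C@@H:5]1CC#N`

`[CH:1]#[N+:2][S-:6].CN(C)C(=O)[CH:5]=[C:3](C)C>>CN(C)C(=O)[C@@H:5]1[S:6][N:2]=[CH:1][C:3]1(C)C`

The pair shown is made of two reactions of a single class: from left to right as drawn, a 1,3-dipolar cycloaddition of a nitrile sulfide to an alkene each time.

The cyanomethyl member and the dimethylcarbamoyl member start from the same small molecule on the left-hand side, the nitrile sulfide: a chain of C1, N2 and S6, with one hydrogen on C1, a triple bond C1-N2, a formal plus charge on N2 and a formal minus charge on S6. Its partner in each member is an alkene with the double bond C3-C5, two methyl groups on C3 and one hydrogen on C5. The right-hand side of each member is a single molecule with a five-membered ring of C1, N2, S6, C5 and C3. Set against the left-hand side, that ring has two new bonds: C1-C3 forms, and S6-C5 forms. No link between two atoms is gone outright. C3-C5 drops to a single bond. C1-N2, triple on the left, is double on the right, and the formal charges on N2 and S6 are gone.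

The one group changed stands on C5. The cyanomethyl member has a methylene carbon there, carrying a cyano group. The dimethylcarbamoyl member has a carbonyl carbon there, carrying a dimethylamino group. On the left-hand side this group sits on the alkene carbon C5; on the right-hand side it sits on the ring carbon C5, bonded to S6 and C3. On both sides it stands directly on an atom whose bonds change.

Either member's reaction energy is a difference between the separate, relaxed molecules of the two sides: right-hand side less left-hand side; gas phase and electronic energy are common to the four reaction energies; the four numbers rest on the structures optimised at B3LYP-D3(BJ)/def2-SVP; two reaction energies within 1.0 kcal/mol of each other are too close to call; otherwise the more negative one is named as the lower.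

The cyanomethyl member has a reaction energy of -44.7 kcal/mol at B3LYP-D3(BJ)/def2-SVP, the dimethylcarbamoyl member one of -41.4 kcal/mol: the cyanomethyl member is lower in reaction energy by 3.3 kcal/mol.

At B3LYP-D3(BJ)/def2-TZVP the cyanomethyl member shows a reaction energy of -41.7 kcal/mol, the dimethylcarbamoyl member one of -38.6 kcal/mol: the cyanomethyl member is lower in reaction energy by 3.1 kcal/mol.

The difference, the dimethylcarbamoyl member's reaction energy less the cyanomethyl member's, is itself a reaction energy: that of a formal exchange, the dimethylcarbamoyl member's reaction run forwards and the cyanomethyl member's run backwards.

Between B3LYP-D3(BJ)/def2-SVP and B3LYP-D3(BJ)/def2-TZVP the shifts in reaction energy are +3.0 kcal/mol for the cyanomethyl member, +2.8 kcal/mol for the dimethylcarbamoyl member; that takes the difference from +3.3 kcal/mol to +3.1 kcal/mol: a change of 0.2 kcal/mol.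

For 1,131 pairs from 621 reactions of the class, a pair's difference changes by a median of 0.5 kcal/mol, against 3.6 kcal/mol for a reaction energy alone, both as sizes; in eight pairs out of ten the change is 1.1 kcal/mol or less; for the 879 pairs that can be ranked at B3LYP-D3(BJ)/def2-SVP, the ranking at B3LYP-D3(BJ)/def2-TZVP is the same in 820, reversed in none and too close to call in 59; that count includes this pair.

If the pair is a new one of this class, no correction is applied: the difference at B3LYP-D3(BJ)/def2-SVP is taken over at B3LYP-D3(BJ)/def2-TZVP, and eight times out of ten that misses by 1.1 kcal/mol or less; of the 879 ranked pairs the ranking survives in 820; one reaction energy alone shifts by 3.6 kcal/mol in the median, at least double the 0.5 kcal/mol of a difference; the accuracy of either level is not what these counts test.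

This pair's own difference changes by 0.2 kcal/mol between the two settings, within the rule's 1.1 kcal/mol; the ranking is the same both times: the cyanomethyl member lies lower at B3LYP-D3(BJ)/def2-SVP and at B3LYP-D3(BJ)/def2-TZVP.

How often such an estimate holds was counted on some computed cases of the class; for further cases it may hold less often.

With the geometries unchanged, a better level, ωB97M-V/def2-TZVP, gives reaction energies of -52.1 kcal/mol for the cyanomethyl member and -49.3 kcal/mol for the dimethylcarbamoyl member.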